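`CC[C:3](=[CH2:8])[CH2:9][C:6](C)(N)[NH2:1]`

Student: How far does the barrier of a step like this one depend on the kind of calculation behind it, and what do I allow for on the next step of its class?

Tutor: Look at what sits round the reacting atoms: C6 bears a methyl group and two amino groups, one of them N1, and C3 bears an ethyl group, in `CC[C:3](=[CH2:8])[CH2:9][C:6](C)(N)[NH2:1]>>[H]/[N:1]=[C:6](/C)N.CC[C:3]([CH3:8])=[CH2:9]`. The steps classed with this one are steps that start from one molecule, taken from two public data sets and computed anew; they share one pattern of bonds with it: a carbon-hydrogen bond forms, a carbon-carbon bond breaks, a hydrogen-nitrogen bond breaks, a carbon-carbon single bond becomes a double bond, a carbon-nitrogen single bond becomes a double bond and a carbon-carbon double bond becomes a single bond. In the steps of one class the same bonds change and the same ones share an atom; the members have at most 10 non-hydrogen atoms.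

The reactant is one open-chain molecule. C6 and C3 are linked through the methylene C9, and C3 carries the terminal methylene C8 by a double bond. N1 holds two hydrogens, and H1 is the one that passes from nitrogen to carbon: the N1-H1 bond breaks and the C8-H1 bond forms. C6-C9 breaks, and that cuts the molecule in two. C6-N1 rises to a double bond, C3-C9 rises to a double bond, and C8-C3 drops to a single bond. At the saddle point the reacting atoms N1, H1, C8, C3, C9 and C6 form a ring of six atoms. The products are two molecules: an amidine, whose N1 now bears one hydrogen and a double bond to C6, and an alkene, whose C8 is now a methyl group on C3 and whose C9 is now a terminal methylene doubly bonded to C3.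

Electronic energies in the gas phase, barriers from the minimum at the reactant end of the path; both levels on geometries from B3LYP-D3(BJ)/def2-SVP. Between M06-2X/def2-TZVP and ωB97M-V/def2-TZVP this step's barrier moves by +1.3 kcal/mol: from 43.3 kcal/mol to 44.6 kcal/mol. For that change the class's median is +1.4 kcal/mol over 62 steps computed alike; eight of ten lie between -0.2 kcal/mol and +2.1 kcal/mol; this step lies inside that span. A median move of +1.4 kcal/mol is less than the scatter around it: the allowance counts for more than the median; the barrier at ωB97M-V/def2-TZVP of a next step computed alike is estimated by its barrier at M06-2X/def2-TZVP with the class's median added, give or take 1.6 kcal/mol: of the steps counted, eight of ten or more bear that out. With nothing added this step's barriers at M06-2X/def2-TZVP and at ωB97M-V/def2-TZVP lie 1.3 kcal/mol apart; with the median added the sum reads 44.7 kcal/mol and misses by 0.1 kcal/mol: within the allowance. This step is one of the 62 steps counted.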